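At the reactant end of the path every bond is still as drawn on the left: `O=[C:9]1[C@H:5]2[CH:6]=[C:11](F)[C@@H:4]([O:1]1)[C:10](c1cccs1)=[CH:3]2>>O=[C:9]=[O:1].F[c:11]1[cH:6][cH:5][cH:3][c:10](-c2cccs2)[cH:4]1`. One molecule stands on the left and two on the right. The step drawn here, read from left to right, is a retro-Diels-Alder loss of carbon dioxide from the bicyclic adduct of a 2-pyrone and an alkyne.

Take the left-hand molecule atom by atom. Two bridgehead carbons, C4 and C5, each carry one hydrogen, and three bridges tie them to each other. One bridge is the lactone unit: C5 is bonded to the carbonyl carbon C9, C9 is bonded to the ring oxygen O1, and O1 is bonded to C4. Another bridge is the double bond between C6 and C11. C6 carries a hydrogen and C11 carries the fluorine. The third bridge is the double bond between C3 and C10. C3 carries a hydrogen, and C10 carries the thiophene ring, attached through the ring carbon next to its sulfur.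

Now look at what stands beside the two bridgeheads. C11 and C10 are both bonded to C4, so the fluorine and the thiophene ring each stand one atom away from that bridgehead, and C4 also holds the ring oxygen. C6 and C3 are both bonded to C5, and each of these neighbours carries a hydrogen. C5 also holds the carbonyl carbon.

Two bonds break in this step, C5-C9 and C4-O1. These are the two links between the lactone bridge and the rest of the molecule. No bond between separate atoms forms. With both links gone, C9 and O1 leave with the carbonyl oxygen as carbon dioxide, and O1-C9 rises to a double bond.

The six carbons C5, C6, C11, C4, C10 and C3 already make a closed ring on the left, with two double bonds and two saturated carbons. On the right the same six carbons make a benzene ring. C4 and C5 each keep their hydrogen, the fluorine stays on C11, and the thiophene ring stays on C10. C4 lies between those two substituted carbons, so the product is a meta-substituted benzene. C4 and C5 are stereocentres as drawn, and neither product has one.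

Energies are electronic, at B3LYP-D3(BJ)/def2-SVP in the gas phase, counted from the minimum at the reactant end of the path; how far a bond has come means the share made of its change in Wiberg bond order between the path's two ends. 16.9 kcal/mol up to the saddle point, -54.9 kcal/mol from end to end of the path. The saddle point in numbers: C5-C9 1.75 Å (bond order 0.64) and C4-O1 1.91 Å (bond order 0.47). At the saddle point the two breaking bonds have come 39% of their way on the mean; its class, 372 steps computed alike, has a median of 39%, with eight of ten from 36% to 41%: this step lies inside that span. These steps split at their median reaction energy, -53.4 kcal/mol: the more downhill half has its saddle points at a median of 39%, the other half at 39%: within a point of each other: in this class the two halves do not part; this step is of the more downhill half. Its class beside two others computed alike, in the order of their median reaction energies; each gives that median and the median of how far the bonds have come at the saddle points: this step's class, 372 steps: -53.4 kcal/mol, 39%; a hetero-Diels-Alder reaction of a heterodiene with an alkene, 153 steps: -28.7 kcal/mol, 36%; an addition of a carboxylic acid to a carbodiimide over a ring of six, giving the O-acylisourea, 47 steps: -5.9 kcal/mol, 48%. Of every 100 steps of this step's class 0 have the bond in C5-C9's place further along at the saddle point, 83 the one in C4-O1's place, and in 17 the two are level or no call can be made; in this step C4-O1 is the further along. Within 3 points of the median of this step's class: there lie eight of ten or more of its steps, and so much a next step of the class has to allow for.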